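Which bonds change, and between which labelled atoms, in the step `Brc1ccc(/[N:5]=[CH:7]/[O:1][c:8]2ccccc2)cc1>>Brc1ccc([N:5]([CH:7]=[O:1])[c:8]2ccccc2)cc1`?

In the reactant `Brc1ccc(/[N:5]=[CH:7]/[O:1][c:8]2ccccc2)cc1`, N5 bears a phenyl ring with a bromine para to N5, and a double bond joins N5 to C7. C7 carries one hydrogen and a single bond to O1. O1 is the bridge from C7 to C8. C8 is a ring carbon of an unsubstituted phenyl group, and both ring neighbours of C8 carry hydrogen.

The step drawn here, read from left to right, is a Chapman rearrangement.

Reactant and product are isomers, with one molecule on each side of the arrow. C8 passes from O1 to N5: C8-O1 breaks, and C8-N5 forms. C7 stands between O1 and N5, one bond from each, which puts these two atoms two bonds apart in the reactant. The double bond changes place across C7: C7-N5 drops to a single bond, and O1-C7 rises to a double bond. In the product `[O:1]=[CH:7][N:5]([c:8]1ccccc1)c1ccc(Br)cc1`, O1 is a carbonyl oxygen bonded to C7 alone, and C7 is the formyl carbon of a formamide. N5 carries three single bonds, to C7, to the bromophenyl ring and to C8.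

Nothing was optimised in a solvent model: the gas-phase geometries are kept, and the energy in such a model is computed on them as they are; the barriers told here are electronic energies, all at B3LYP-D3(BJ)/def2-SVP; the zero of every barrier is the reactant at its lowest located minimum. This step's barrier is 44.8 kcal/mol in the gas phase and 43.6 kcal/mol in a conductor-like polarizable continuum model of toluene, a shift of -1.2 kcal/mol with the change of medium. Looking at all 151 counted steps of this class, the median shift of the barrier is -1.1 kcal/mol; eight of ten lie between -1.9 kcal/mol and -0.6 kcal/mol; this step belongs to those counted and lies within that span. Turning to a further step of this class, its barrier in the gas phase less 1.1 kcal/mol stands for the one in the conductor-like model of toluene, plus or minus 0.8 kcal/mol, the farthest that the span runs from its median; such a margin leaves the continuum model's own error aside; more than half of the median shift is margin here (0.8 kcal/mol of 1.1 kcal/mol): the direction carries to a further step, the size much less so. Worked through for this step, 44.8 kcal/mol less 1.1 kcal/mol equals 43.7 kcal/mol, while the conductor-like model of toluene gives 43.6 kcal/mol, a distance of 0.1 kcal/mol, inside the margin; with nothing taken off the gap would be 1.2 kcal/mol.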